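`N#C[c:4]1nc[cH:2][nH:9]1`

Both members share one ring, and in both the same atoms react. H2 starts on the ring carbon C2 and ends on the neighbouring nitrogen N9, which already carries a hydrogen. C2-H2 breaks and N9-H2 forms, and the three reacting atoms make a ring of three at the saddle point. The cyano member is `N#Cc1ncc[nH]1`, the hydrogen member `c1c[nH]cn1`, and the cyano member reacts as `N#C[c:4]1nc[cH:2][nH:9]1>>N#C[C:4]1=NC=[C-:2][NH2+:9]1`.

Where does the varied group sit? It stands on C4, the carbon between the two ring nitrogens. C4 is bonded to N9 and is separated from C2 by two bonds. The product as drawn carries a formal negative charge on C2 and a formal positive charge on N9.

What would one expect from that alone? The forecaster reasoned that the cyano group would pull electron density out of the ring and would leave N9 a poorer acceptor for H2. The forecaster argued that the same pull should steady the negative charge building on C2. It reasoned that the break at carbon would run ahead of the bond to nitrogen, so the help at C2 should outweigh the cost at N9. The distance from C4 to C2 was expected to keep the effect small.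

How high are the barriers? For all energies, what follows is electronic energy at ωB97M-V/def2-TZVP on geometries from B3LYP-D3(BJ)/def2-SVP in the gas phase wherever nothing else is named, with each barrier counted from the minimum at the reactant end of the path. At this level of theory, the barrier of the cyano member lies 2.4 kcal/mol above that of the hydrogen member. On the ranking: the forecast that the cyano member would have the lower barrier does not hold: the barrier for the hydrogen member, 92.8 kcal/mol, is lower than that for the cyano member, 95.2 kcal/mol. On the size of the gap: the forecast of 1.5 kcal/mol for the gap by which the cyano member would lie below the other came out 3.9 kcal/mol too large.

What do the two saddle points look like? For the terms used next, by bond order is meant the Wiberg bond order in the IAO basis, by charge the IAO charge, at B3LYP-D3(BJ)/def2-SVP. The calculation finds that at the transition state of the cyano member, C2-H2 and N9-H2 are about equally far along, and that at the transition state of the hydrogen member, C2-H2 and N9-H2 are about equally far along. At this level the transition state is late in both members, and the two members are about the same in the N9-H2 distance, the C2-H2 distance and the charge on H2, all at the transition state.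

The carbon that gives up H2 comes next. At this level, the charge on C2 at the transition state of the cyano member, -0.29 e, is more positive than that at the transition state of the hydrogen member, -0.33 e.

What charge on that carbon comes with the lower barrier in this pair?

In this pair the lower barrier in electronic energy above the minimum at the reactant end of the path at ωB97M-V/def2-TZVP//B3LYP-D3(BJ)/def2-SVP in the gas phase goes with the more negative charge on C2 at the transition state.

Now the ends of the two paths. The calculation gives that the reaction energy between the minima at the two ends of the path at ωB97M-V/def2-TZVP for the cyano member, 83.4 kcal/mol, is higher than that for the hydrogen member, 81.4 kcal/mol.

Does the reaction energy go along with the barrier here?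

In this pair the lower barrier at ωB97M-V/def2-TZVP goes with the lower reaction energy between the minima at the two ends of the path.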